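The ring of atoms in which the bonds change belongs to the saddle point of `C[C:5](=[CH2:6])[CH:2]=[O:3].C1C[CH:8]=[CH:9]1>>C[C:5]1=[CH:2][O:3][C@@H:8]2CC[C@@H:9]2[CH2:6]1`, and it holds six atoms: C6, C5, C2, O3, C8 and C9. The step drawn here, read from left to right, is a hetero-Diels-Alder reaction of a heterodiene with an alkene. The heterodiene is methacrolein, `C[C:5](=[CH2:6])[CH:2]=[O:3]`, an aldehyde whose carbonyl carbon C2 carries one hydrogen and is joined to C5; C5 carries a methyl group and is doubly bonded to the methylene carbon C6. The alkene is cyclobutene, `C1C[CH:8]=[CH:9]1`, in which C8 and C9 each carry one hydrogen and two methylene groups complete the ring. C6-C9 forms and O3-C8 forms. C2-O3 drops to a single bond, C6-C5 drops to a single bond and C9-C8 drops to a single bond, while C5-C2 rises to a double bond. The shape at the saddle point is exo: the rest of the ring that holds C9 and C8 points away from C5 and C2. The product, `C[C:5]1=[CH:2][O:3][C@@H:8]2CC[C@@H:9]2[CH2:6]1`, has a new oxygen-containing six-membered ring fused to the four-membered ring, with C8 now bearing O3 and C9 bearing C6. In this class two molecules meet at the saddle point; its barriers here are measured from the separated molecules, at B3LYP-D3(BJ)/def2-SVP, on that level's own geometries and harmonic frequencies, each gas ideal at 1 atm, 298.15 K. To the electronic barrier are added the changes in zero-point energy and thermal enthalpy and the entropy term, which is minus the temperature times the change in entropy. +13.9 kcal/mol: that is the correction of this step, whose barrier is 17.3 kcal/mol in electronic energy and 31.2 kcal/mol in free energy. The entropy term alone comes to +13.2 kcal/mol: at the saddle point two molecules move as one unit, and free motion has turned into vibration. Among 153 steps of this class the correction runs from +13.8 kcal/mol to +15.5 kcal/mol in four cases of five, with +14.6 kcal/mol as its median; the step told here lies inside that range. An estimate for a further step of the class: its electronic barrier and 14.6 kcal/mol on top, give or take 0.9 kcal/mol; at least four counted steps in five bear that out. For this step the sum is 31.9 kcal/mol, the computed barrier 31.2 kcal/mol: a gap of 0.7 kcal/mol, inside the margin.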